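`CC(=O)[N-:6][N+:4](C)=[CH2:7].C[C:3](C#N)=[CH2:9]`

You start from four bonds: what has to happen to C7-C3, N6-C9, C7-N4 and C3-C9 in `CC(=O)[N-:6][N+:4](C)=[CH2:7].C[C:3](C#N)=[CH2:9]>>CC(=O)[N:6]1[N:4](C)[CH2:7][C@@:3](C)(C#N)[CH2:9]1`? As drawn, from left to right, this step is a 1,3-dipolar cycloaddition of an azomethine imine to an alkene. The azomethine imine is `CC(=O)[N-:6][N+:4](C)=[CH2:7]`. Its three-atom chain runs from N6 through N4 to C7. N6 bears the negative formal charge and an acetyl group, N4 bears the positive formal charge and a methyl group, and C7 is a methylene end, joined to N4 by a double bond. The alkene is `C[C:3](C#N)=[CH2:9]`. Which carbon carries what? C9 is a methylene end with two hydrogens and nothing else beyond its double bond to C3. C3 bears a methyl group and a cyano group, and it has no hydrogen. What happens to these atoms? C7-C3 forms, joining the methylene end of the azomethine imine to the substituted carbon of the alkene. N6-C9 forms, joining the acetyl-bearing nitrogen to the methylene end of the alkene. C7-N4 drops to a single bond, and C3-C9 drops to a single bond. Two bonds form and none breaks, and every atom of both reactants is still there in the product. What is new in `CC(=O)[N:6]1[CH2:9][C@:3](C)(C#N)[CH2:7][N:4]1C`? It has a ring of five atoms: N6, N4, C7, C3 and C9. N6 and N4 are neutral in it, with the acetyl group on N6 and the methyl group on N4. C3 is now a stereocentre, bearing the methyl group, the cyano group, C7 and C9. Gas phase, electronic energies, barriers from the separated molecules; the geometries come from B3LYP-D3(BJ)/def2-SVP. This step's numbers are for its exo transition state, which lies above the endo one. The barrier of this step: 5.2 kcal/mol at B3LYP-D3(BJ)/def2-SVP; 9.4 kcal/mol at B3LYP-D3(BJ)/def2-TZVP; the move, +4.2 kcal/mol. In its class, 95 steps computed alike, the same change comes to +4.2 kcal/mol in the median and to between +3.5 kcal/mol and +5.0 kcal/mol in eight of ten: this step lies inside that span. For a next step of this class computed alike: add the class's median to the barrier at B3LYP-D3(BJ)/def2-SVP and allow for 0.8 kcal/mol: so near the sum came to the barrier at B3LYP-D3(BJ)/def2-TZVP in eight of ten or more of these steps. For this step the sum is 9.4 kcal/mol and the barrier at B3LYP-D3(BJ)/def2-TZVP 9.4 kcal/mol: 0.0 kcal/mol apart, within the allowance.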